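`CC(=O)OCC1CC[C:8](=[O+:3][O-:4])[CH2:5]C1`

How much energy does it take to carry H5 from C5 to O4 in this carbonyl oxide, and where does the move leave the molecule?

The step, as drawn, is `CC(=O)OCC1CC[C:8](=[O+:3][O-:4])[CH2:5]C1>>CC(=O)OC[C@@H]1CC[C:8]([O:3][OH:4])=[CH:5]C1`. As drawn, from left to right, this step is a 1,4-shift of a hydrogen from the syn alkyl group of a carbonyl oxide to its end oxygen.

Which bonds have to change? H5-O4 forms and H5-C5 breaks. C5-C8 rises to a double bond and C8-O3 drops to a single bond. In the product, O4 carries the former H5, and the formal charges that O3 and O4 have in the reactant are gone.

Which groups sit near the reacting atoms? The carbon skeleton of the reactant is a six-membered ring. C8 and C5 are neighbours in that ring. The ester group hangs on a methylene attached to the ring carbon opposite C8, and as drawn it keeps all its bonds.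

What does the structure look like at the top of the path? The optimised saddle point has 1.40 Å for H5-O4 and 1.33 Å for H5-C5 at the transition state. For comparison, the path starts with H5-C5 at 1.11 Å at the reactant end of the path and finishes with H5-O4 at 0.97 Å at the product end of the path.

How far has each of the two bonds to H5 come at that point? Here, the charges are IAO charges and the bond orders are of Wiberg's kind, in the IAO basis, at B3LYP-D3(BJ)/def2-SVP. H5-O4 has made 40% of its change in bond order at the transition state, and H5-C5 has made 44% of its change in bond order. At the transition state, H5-C5 and H5-O4 are about equally far along, and the structure has a synchronicity of 0.95 at the transition state.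

What about the two bonds between the heavy atoms? The saddle point has a bond order of 1.31 for C5-C8 at the transition state and a bond order of 1.32 for C8-O3.

Where between reactant and product does this structure lie, and does anything intervene on the way? This is a central transition state, and the path runs in one stage.

What happens to the charge on the atoms around the moving hydrogen? The path starts with H5 with a charge of 0.15 e at the reactant end of the path and reaches H5 with a charge of 0.24 e at the transition state. The receiving oxygen starts as O4 with a charge of -0.46 e at the reactant end of the path and reaches O4 with a charge of -0.41 e at the transition state. The carbon that gives up the hydrogen starts as C5 with a charge of -0.28 e at the reactant end of the path and reaches C5 with a charge of -0.33 e at the transition state.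

How high, then, is the pass? In what follows, unless something else is named, an energy here is an electronic energy at M06-2X/def2-TZVP on geometries from B3LYP-D3(BJ)/def2-SVP in the gas phase and a barrier is counted from the minimum at the reactant end of the path. The calculation gives a barrier of 15.7 kcal/mol in electronic energy above the minimum at the reactant end of the path at M06-2X/def2-TZVP//B3LYP-D3(BJ)/def2-SVP in the gas phase.

And where does the step end? Its far side comes out at a -22.6 kcal/mol reaction energy in electronic energy between the minima at the two ends of the path at M06-2X/def2-TZVP//B3LYP-D3(BJ)/def2-SVP in the gas phase.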